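Look at the structures with me, and begin where the forecaster began. The forecaster thought at once of a carbon atom that gives up two of its substituents in a single motion. Here is the starting molecule, `C[O:8][C@H:7](C=O)[CH3:9]`. C7 carries four things: the methoxy oxygen O8, the aldehyde group, the hydrogen H7 and the methyl carbon C9. On the other side of the arrow stand `C[O+:8]=[C:7]=C[O-]` and methane, `[CH4:9]`. What has to happen? C7-H7 breaks, C7-C9 breaks, and C9-H7 forms, so that the methyl group leaves with the hydrogen that sat beside it. In the drawn product O8 bears a positive formal charge and the former aldehyde oxygen a negative one.

How did the forecaster get from there to its guesses? The forecaster reasoned that two bonds are given up while only one is made, and it reasoned that this should cost a great deal. It expected the hydrogen to travel across a three-membered arrangement with poor orbital overlap. The forecaster argued that the separated charges of the product would find no solvent around them, so the reaction should be strongly uphill. From that climb the forecaster inferred a late transition state that would look like the products. The carbon-carbon bond was expected to be largely broken there, stretched beyond a normal single bond. The new bond from C9 to H7 should then be only moderately longer than an ordinary bond between carbon and hydrogen. The barrier was expected to be very high.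

Now to the calculation, and you start with the geometry. Where do the three atoms stand at the beginning? The optimised reactant has C7-C9 at 1.52 Å at the reactant end of the path and C7-H7 at 1.12 Å. At the saddle point C7, C9 and H7 make a three-membered ring, and O8-C7 lies outside that ring. The methyl carbon is found there with C7-C9 at 2.21 Å at the transition state. The forecast of 2.15 Å for C7-C9 is 0.06 Å shorter than the calculated value and counts as a hit. What about the hydrogen between the two carbons? On the side of its old partner the structure shows C7-H7 at 1.27 Å, and on the side of its new partner C9-H7 at 1.30 Å. On that second distance, the forecast of 1.40 Å for C9-H7 is 0.10 Å longer than the calculated value and counts as a hit. For the scale of it, the finished methane has C9-H7 at 1.10 Å at the product end of the path.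

Which motion carries the molecule over the top? The saddle point has a single imaginary frequency of 746i cm-1. Within that mode, C9-H7 makes up 60% of the stretching of the three forming and breaking bonds in the imaginary mode, while C7-C9 makes up 8% of the stretching of the three forming and breaking bonds in the imaginary mode.

Lengths are one measure; you also want to know how much bonding is left. A word on conventions: bond orders are Wiberg bond orders in the IAO basis and charges are IAO charges, at B3LYP-D3(BJ)/def2-SVP. The ring of three atoms shows a bond order of 0.41 for C7-C9 at the transition state, a bond order of 0.49 for C7-H7 and a bond order of 0.44 for C9-H7. The bond outside the ring takes part as well, with a bond order of 1.19 for O8-C7. How far along is each bond on its own scale? C7-C9 stands at 60% of its change in bond order, and C9-H7 stands at 44% of its change in bond order. On average the three forming and breaking bonds stand at 50% of their change in bond order. That brings you to the place of the saddle point on the path: the blind forecast that the transition state would be late does not hold: this is a central transition state.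

The energies remain. For these, the level is ωB97M-V/def2-TZVP//B3LYP-D3(BJ)/def2-SVP in the gas phase and the energies are given in electronic energy, unless something else is named; a barrier is counted from the minimum at the reactant end of the path. Between the two ends the calculation finds a reaction energy in electronic energy between the minima at the two ends of the path at ωB97M-V/def2-TZVP//B3LYP-D3(BJ)/def2-SVP in the gas phase that comes to 61.6 kcal/mol. How high is the top? On the same geometries a second functional yields a barrier of 80.5 kcal/mol in electronic energy above the minimum at the reactant end of the path at M06-2X/def2-TZVP//B3LYP-D3(BJ)/def2-SVP in the gas phase. The reference level returns a barrier of 79.9 kcal/mol in electronic energy above the minimum at the reactant end of the path at ωB97M-V/def2-TZVP//B3LYP-D3(BJ)/def2-SVP in the gas phase. The blind forecast of 88.0 kcal/mol for the barrier in electronic energy above the minimum at the reactant end of the path at ωB97M-V/def2-TZVP//B3LYP-D3(BJ)/def2-SVP in the gas phase lies 8.1 kcal/mol over the calculated value.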